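`Cl[C:1][CH2:3]C1CCCC1`

Stays the same in both reactions: C1 carries a chlorine and is bonded to C3, and C3 holds H3. Cyclopentyl case as drawn: `Cl[C:1][CH2:3]C1CCCC1>>Cl/[CH:1]=[CH:3]/C1CCCC1`. Trifluoromethoxy case, reactant and then product: `FC(F)(F)O[CH2:3][C:1][Cl:8]` going to `FC(F)(F)O/[CH:3]=[CH:1]/[Cl:8]`. In each one H3 moves from C3 over to C1. H3-C1 forms, H3-C3 breaks, and C3-C1 rises to a double bond.

The one change is the group on C3. The cyclopentyl group reaches C3 through a ring carbon; the trifluoromethoxy group reaches it through its oxygen, with three fluorines on the carbon beyond. The varied group therefore sits directly on a reacting atom, the very carbon that gives up H3, and one bond away from C1, the carbon that receives it.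

Open questions for later me: what does swapping this group do to the barrier? Where on the path does the transition state sit? What happens at H3-C3 and at H3-C1 once the group is swapped? And where does each step end?

For all the energies from here on, energies are given in electronic energy at ωB97M-V/def2-TZVP//B3LYP-D3(BJ)/def2-SVP in the gas phase and a barrier is counted from the minimum at the reactant end of the path, unless something else is named. Barrier, then: from the cyclopentyl member to the trifluoromethoxy member the barrier in electronic energy above the minimum at the reactant end of the path at ωB97M-V/def2-TZVP//B3LYP-D3(BJ)/def2-SVP in the gas phase goes up by 3.6 kcal/mol, from 8.6 kcal/mol to 12.2 kcal/mol.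

Now the transition states, side by side. For the bond changes, by bond order is meant the Wiberg bond order in the IAO basis, at B3LYP-D3(BJ)/def2-SVP. Placing the saddle point on the path, the transition state is central in both members.

The group stands on C3. The bond to ask about next is H3-C3, and then H3-C1 at the receiving carbon. How far has each come, and how evenly do they change? The two members are about the same in the mean share of their change in bond order that the two forming and breaking bonds have made, the share of its change in bond order that H3-C1 has made, the share of its change in bond order that H3-C3 has made and the synchronicity, all at the transition state. Looking inside one member, H3-C3 and H3-C1 are about equally far along at the transition state of the trifluoromethoxy member.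

Where does each step end, once H3 has arrived on C1 and the double bond stands? The reaction energy in electronic energy between the minima at the two ends of the path at ωB97M-V/def2-TZVP//B3LYP-D3(BJ)/def2-SVP in the gas phase for the cyclopentyl member, -58.1 kcal/mol, is lower than that for the trifluoromethoxy member, -56.2 kcal/mol.

One more look at the two barriers, this time straight from the geometry calculations. The cyclopentyl case comes to a barrier for the cyclopentyl member of 9.5 kcal/mol in electronic energy above the minimum at the reactant end of the path at B3LYP-D3(BJ)/def2-SVP in the gas phase. The trifluoromethoxy case comes to a barrier for the trifluoromethoxy member of 12.2 kcal/mol in electronic energy above the minimum at the reactant end of the path at B3LYP-D3(BJ)/def2-SVP in the gas phase.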